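`N#CC[C@H:4]1[CH2:1][CH2:7][C:5]1=O`

C4-C1 and C7-C5 are the two bonds that have to break in `N#CC[C@H:4]1[CH2:1][CH2:7][C:5]1=O>>N#CC[CH:4]=[C:5]=O.[CH2:1]=[CH2:7]`, and C4-C5 and C1-C7 are the two that rise to double bonds. The step drawn here, read from left to right, is a [2+2] cycloreversion of a cyclobutanone to a ketene and an alkene. The reactant `N#CC[C@H:4]1[CH2:1][CH2:7][C:5]1=O` is a single molecule with one ring of four carbon atoms, and one of those carbons is a ketone carbon. That carbon is C5: it carries the carbonyl oxygen and is joined to C4 on one side and to C7 on the other. C4 is the one ring carbon with a substituent. It bears one hydrogen and a cyanomethyl group, a methylene carbon that ends in the cyano group, and it is drawn as a stereocentre of defined configuration. C1 and C7 are plain methylene groups, each with two hydrogens; they are bonded to each other, C1 also to C4 and C7 also to C5. All four bonds of the ring are drawn as single bonds. The cyano group and its methylene link carry no labels, and none of their bonds changes; the carbon-oxygen double bond at C5 is drawn the same on both sides. The ring is gone in the products `N#CC[CH:4]=[C:5]=O` and `[CH2:1]=[CH2:7]`. The ketene has a new C4-C5 double bond next to the carbonyl group, so C5 now bears oxygen and C4 as its two neighbours, and C4, with its hydrogen and its cyanomethyl group, is no stereocentre any more. Ethene holds the new C1-C7 double bond, with two hydrogens on each carbon. Both barriers are electronic energies in the gas phase, counted from the reactant at its lowest located minimum, on geometries from B3LYP-D3(BJ)/def2-SVP. This step's barrier reads 51.7 kcal/mol at B3LYP-D3(BJ)/def2-SVP and 56.2 kcal/mol at ωB97M-V/def2-TZVP, a move by +4.5 kcal/mol. Its class, 43 steps computed alike, has a median of +5.6 kcal/mol for that change, with eight of ten from +4.2 kcal/mol to +8.9 kcal/mol: this step lies inside that span. What to allow for on a next step of this class computed alike: 3.3 kcal/mol around the barrier at B3LYP-D3(BJ)/def2-SVP with the class's median added, as in eight of ten or more of these steps. This step's own sum, 57.3 kcal/mol, misses its barrier at ωB97M-V/def2-TZVP by 1.1 kcal/mol: within the allowance; taken as it is, the barrier at B3LYP-D3(BJ)/def2-SVP misses that at ωB97M-V/def2-TZVP by 4.5 kcal/mol; this step is itself among the 43 steps counted.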